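Notes to self on the fluorodiene plus fluoroquinone cycloaddition, exo approach. The forecaster pictured a four-carbon chain adding across a ring double bond in one go. Before its reasoning, the names: partner A is `[CH2:4]=[CH:5]/[CH:8]=[CH:6]/F`, which bears C4, C5, C6 and C8, and partner B is `O=C1[CH:3]=[CH:9]C(=O)C(F)=C1`, which bears C3 and C9. Read off the drawing: C4-C9 forms and C6-C3 forms, which closes a new six-membered ring fused onto the quinone ring. In the drawn product C5-C8 rises to a double bond, while C4-C5 drops to a single bond, C8-C6 drops to a single bond and C9-C3 drops to a single bond. The fluorine of partner A sits on C6. The fluorine of partner B sits on the other ring double bond, away from C9 and C3.

Now the reasoning, blind to any number. The forecaster reasoned that both carbonyl groups pull density out of the ring alkene, and it reasoned that the fluorine on the other alkene adds to that pull. Electrons were expected to flow from partner A into partner B. The forecaster concluded that a pairing of this kind should cost little to activate in the gas phase.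

On the two new bonds, the forecaster argued that fluorine on C6 pushes the nucleophilic character toward the remote end C4. It thought that a carbon bearing fluorine would bond reluctantly to such a partner. The forecaster judged C9 to be the more depleted of the two alkene carbons, since C9 was thought to feel the carbonyl flanked by the fluorinated carbon, but that premise is mistaken: by conjugation this carbonyl depletes its β carbon, C3, rather than C9. As the forecaster saw it, both arguments should shorten C4-C9 and stretch C6-C3 at the saddle point. Finally, the forecaster inferred that the transition state should come early along the way to the product, with both new bonds expected to be long against their final lengths.

Over to the calculation, geometry before energy. The reacting atoms form a ring of six atoms at the saddle point, and the optimised structure has C4-C9 at 2.22 Å at the transition state. The forecast of 2.18 Å for C4-C9 came out 0.04 Å too short, which counts as a hit. The other new bond comes out as C6-C3 at 2.28 Å. For that distance, the forecast of 2.42 Å for C6-C3 came out 0.14 Å too long, which counts as a hit.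

How far have the bonds come? A word on conventions: the charges are IAO charges and the bond orders are of Wiberg's kind, in the IAO basis, at B3LYP-D3(BJ)/def2-SVP. In these terms C4-C9 stands at 36% of its change in bond order at the transition state, and C6-C3 stands at 32% of its change in bond order. Averaged, the two forming bonds have made 34% of their change in bond order on average. On the position of the saddle point, the blind forecast that the transition state would be early holds: the transition state is early.

Energy is what remains. Convention for my own later reference: barriers are counted from the separated molecules; unless something else is named they are given in electronic energy, in the gas phase, at ωB97M-V/def2-TZVP//B3LYP-D3(BJ)/def2-SVP. The climb is computed as a barrier of 16.9 kcal/mol in electronic energy above the separated molecules at ωB97M-V/def2-TZVP//B3LYP-D3(BJ)/def2-SVP in the gas phase. Against that number, the blind forecast of 15.0 kcal/mol for the barrier in electronic energy above the separated molecules at ωB97M-V/def2-TZVP//B3LYP-D3(BJ)/def2-SVP in the gas phase came out 1.9 kcal/mol too low, which counts as a hit.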